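What happens, bond by bond, in `F[c:1]1nc[cH:3][n:2][n:9]1.FC(F)(F)c1cccc(C[C:7]#[CH:5])c1>>FC(F)(F)c1cccc(C[c:7]2[cH:3]cn[c:1](F)[cH:5]2)c1.[N:2]#[N:9]`, and where on the way is the barrier?

Two bonds have to be made, C1-C5 and C3-C7, and two have to be broken, C1-N9 and N2-C3. Let us read the partners carefully. The six-membered ring of the first partner holds three nitrogens and three carbons. C1 carries the fluorine and is bonded to N9 and to the third ring nitrogen, the one without a label. C3 carries a hydrogen and is bonded to N2, and N2 is bonded to N9, so N2 and N9 sit side by side between C1 and C3. On the second partner, C5 is the terminal alkyne carbon with its hydrogen, and C7 is the inner alkyne carbon, which carries the methylene group leading to the benzene ring with the trifluoromethyl group. So C1 is joined to C5 and C3 to C7, a new ring closes, and N2 and N9 are cut out of it as `N#N`, which leaves `Fc1cc(Cc2cccc(C(F)(F)F)c2)ccn1`.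

The step drawn here, read from left to right, is a Diels-Alder reaction of a triazine or pyridazine with an alkyne in which dinitrogen leaves in the same kinetic step. From the saddle point the path followed at this level leads down to the aromatic ring and dinitrogen; at the bicyclic adduct's geometry, far below the saddle point, it crosses a nearly flat shelf, falling only a little, without stopping at a minimum: on this path cycloaddition and loss of dinitrogen are one step.

Now we walk along the path, and two conventions come with it. Unless something else is named, barriers are counted from the complex of the two partners and given in electronic energy, in the gas phase, at B3LYP-D3(BJ)/def2-SVP. Bond orders are Wiberg bond orders in the IAO basis and charges are IAO charges.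

Keep your eye on C1-C5, C3-C7, C1-N9 and N2-C3: once 1% of the stretch of the path in which the bonds change lies behind, the electronic energy at B3LYP-D3(BJ)/def2-SVP in the gas phase has come to 20.8 kcal/mol above the complex of the two partners; C1-C5 measures 2.37 Å (bond order 0.11), C3-C7 measures 2.51 Å (0.09), C1-N9 measures 1.34 Å (1.36), N2-C3 measures 1.34 Å (1.43).

Where does the transition state lie? The transition state is reached at 14% of the stretch of the path in which the bonds change.

How high is that saddle point? In the calculation it is a barrier that comes to 29.2 kcal/mol above the complex of the two partners, in electronic energy at B3LYP-D3(BJ)/def2-SVP in the gas phase. Beside it stands a barrier that comes to 29.9 kcal/mol above the complex of the two partners, in electronic energy at ωB97M-V/def2-TZVP//B3LYP-D3(BJ)/def2-SVP in the gas phase.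

How far have the four bonds come there? Early or late is judged here by the bond orders: on average the four forming and breaking bonds have come 20% of their way at the transition state (early under 40%, late over 60%), which makes it early; the place on the way, in per cent of the stretch, is a second measure.

Do the bonds change together or one after the other? Along the path C1-N9 lags behind C1-C5, and along the path N2-C3 lags behind C3-C7. For the two new bonds, C1-C5 is half changed at 23% of the stretch of the path in which the bonds change, and C3-C7 is half changed at 27% of that stretch. For the two bonds that break, C1-N9 is half changed at 70% of that stretch, and N2-C3 is half changed at 70% of that stretch. Seen over that pair, along the path C1-N9 and N2-C3 change together. Over the whole step, the path runs in two stages through a single transition state, with no minimum between them.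

Now turn back to C1-N9 and N2-C3, with the two new bonds beside them: once 99% of the stretch of the path in which the bonds change lies behind, the electronic energy at B3LYP-D3(BJ)/def2-SVP in the gas phase has come to 58.1 kcal/mol below the complex of the two partners; C1-C5 measures 1.42 Å (bond order 1.27), C3-C7 measures 1.42 Å (1.30), C1-N9 measures 2.28 Å (0.08), N2-C3 measures 2.32 Å (0.09).

At 99% of that stretch the path is not yet at its end: the energy there lies 33.6 kcal/mol above the minimum at the product end of the path. Over the path as a whole the calculation finds a reaction energy that comes to -91.7 kcal/mol between the minima at the two ends of the path, in electronic energy at B3LYP-D3(BJ)/def2-SVP in the gas phase.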